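The forecaster could see the structures, the bonds that change and the setting of the calculation, and it could see no number from that calculation. The reaction as drawn is `c12CCCCc2ccc(-c2n3c([n:4]cc2)ncn3)c1.[CH3:6][Br:2]>>C1c2cc(-c3cc[n+:4](c4n3ncn4)[CH3:6])ccc2CCC1.[Br-:2]`. In the drawing, N4 is a ring nitrogen of the substrate, and C6 is the carbon of the bromomethane, bonded to Br2. The N4-C6 bond forms and the C6-Br2 bond breaks. In the products, N4 carries a formal positive charge and bromine is the anion. As drawn, the step is a substitution of halide by the ring nitrogen of a pyridine-type heteroarene.

The forecaster reasoned that a neutral pair would turn into a cation and an anion. It reasoned that the attraction between the departing bromide and the developing cation would be the only help for the growing charges. The forecaster concluded that the step should be strongly uphill. The forecaster thought the methyl carbon the least hindered kind of carbon electrophile. The forecaster judged N4 a fairly poor nucleophile because it assumed that the fused ring was electron-poor. The forecaster expected N4 to be less basic than the nitrogen of a simple pyridine. The forecaster thought the bicyclic substituent able to donate only a little electron density. It reasoned that this group would be too remote to shield N4. From these points the forecaster inferred one figure for the barrier.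

The forecaster concluded that an uphill step should have a late transition state resembling the ion pair. It expected the C6-Br2 bond to be greatly stretched. It expected the N4-C6 bond to be fairly short and above its final length. The forecaster reasoned that the weak nucleophile would push the transition state slightly later. From these lines it inferred one length for each bond.

Now the calculation. The source of both geometries and energies is a neural network potential named OrbMol v2. Values are gas-phase free energy (298 K, 1 atm, low modes treated after Grimme), measured from the complex of the two partners, where nothing else is named. For this step the computation gives a barrier that comes to 36.4 kcal/mol. The blind guess of 29.0 kcal/mol for the barrier lies 7.4 kcal/mol under the calculated value. A single initial conformer lies behind the barrier.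

The geometry comes next. The optimised structure has N4-C6-Br2 at 177° in the transition structure. Bond orders (Wiberg) and charges come from GFN2-xTB. Here the two bonds appear as N4-C6 with a bond order of 0.49 at the saddle point and C6-Br2 with a bond order of 0.42. For the bond to bromine the computed lengths are C6-Br2 at 1.94 Å in the path's first minimum and C6-Br2 at 2.55 Å in the transition structure. The forecast of 2.52 Å for C6-Br2 is 0.03 Å shorter than the calculated value. For the new bond the computed lengths are N4-C6 at 1.48 Å at the path's end and N4-C6 at 1.86 Å in the transition state. The guess of 1.98 Å for N4-C6 is 0.12 Å longer than the calculated value. The potential was fitted to ωB97M-V/def2-TZVPD.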